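How high is the barrier for turning the chlorine-bearing benzene ring in this molecule? Start with the drawing: `Clc1ccc(-c2noc(-c3ccc4c(c3)[n:3][c:1](-[c:9]3[c:2]([Cl:7])c(Cl)cc[cH:6]3)[n:5]4[CH3:8])n2)cc1`. The neural network potential OrbMol v2 supplied the geometries and energies. C1 sits in the five-membered ring of a benzimidazole, between N3 and N5. The bond C1-C9 ties that ring to a benzene ring with a further chlorine on the atom beyond C2. On the benzo side of the benzimidazole hangs an oxadiazole, which carries a chlorophenyl group at its far end.

No bond forms or breaks: this is the passage of two linked aromatic rings through a common plane. Picture the benzimidazole held still while the benzene ring spins about C1-C9, with start and end drawn alike. Of the four atoms beside the axis, N3 is bare, N5 bears a methyl group, C6 bears a hydrogen and C2 bears a chlorine. The drawing leaves three things open. How far apart do the ring planes stand at each point? Which atoms face each other on the way through? Which contacts tighten there? Follow H8 on the methyl group, along with H6 and Cl7.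

The angle between the two ring planes goes from about 65° in the starting form to 0° at the top of the barrier and to about 65° in the final form. At the top of the barrier N5 faces C6 and N3 faces C2. A second flat form, N5 beside C2, was left out. The dihedral angle N5-C1-C9-C2 is 180° at the top of the barrier. At the top of the barrier, where N5 meets C6, H8···H6 is down to 2.01 Å. Where N3 passes C2, N3···Cl7 closes to 2.83 Å at the top of the barrier. C1-C9 stands at 1.49 Å at the top of the barrier, against 1.48 Å in the starting form and 1.48 Å in the final form. The angle C1-C9-C2 reads 123° at the top of the barrier, against 122° in the starting form and 122° in the final form.

Now for the answer to the opening question. Counting starts at the starting minimum, in gas-phase electronic energy, unless noted. The turn costs a barrier of 12.0 kcal/mol in electronic energy, and the same passage carries a free energy barrier of 13.2 kcal/mol at 298 K (low modes treated after Grimme). One starting conformer underlies the barrier. End minus start is 0.0 kcal/mol in electronic energy, too little to call one the lower. In free energy at 298 K the end lies at 0.0 kcal/mol against the start. One last word on where these energies come from. The potential was trained to match ωB97M-V/def2-TZVPD.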